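The tert-butoxy member: `CC(C)(C)O[C:7](=[CH2:6])[CH-:2][N+:4](C)=[CH2:1]>>CC(C)(C)O[C:7]1=[CH:2][N:4](C)[CH2:1][CH2:6]1`

The fluoro member: `C[N+:4]([CH-:2][C:7](F)=[CH2:6])=[CH2:1]>>C[N:4]1[CH:2]=[C:7](F)[CH2:6][CH2:1]1`

The two reactions shown share their class: either one, taken from left to right as drawn, is a 1,5-electrocyclisation of a C-vinyl azomethine ylide.

The one change between the two structures is the group on C7: a tert-butoxy group, bound through its oxygen, in the tert-butoxy member, and a fluorine atom in the fluoro member. On the left-hand side of each reaction stands an open chain running C1, N4, C2, C7, C6, with a methylene end at C1 and another at C6. C1 is double-bonded to N4, C2 is joined to C7 by a single bond, and C7 is double-bonded to C6. N4 carries a formal positive charge and C2 a formal negative one. On the right-hand side stands a neutral five-membered ring of N4, C1, C6, C7 and C2. C1-C6 forms and closes the ring. C2-C7 rises to a double bond. N4-C1 drops to a single bond, and so does C7-C6. Both formal charges are gone. The changed group stands on C7 on both sides, an atom whose own bonds change, and C6, one end of the new bond, is its neighbour. On the left-hand side the group is attached to the C7-C6 double bond, on the right-hand side to the C2-C7 double bond.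

A reaction energy is, for both members, the difference between the reactant and the product, each at its lowest located minimum, left-hand side subtracted from right-hand side; reaction energies are ranked with their signs, the more negative being the lower, and not ranked at 1.0 kcal/mol or less apart; the reaction energies compared come from the single level B3LYP-D3(BJ)/def2-SVP, for the gas phase; neither kind of energy has structures of its own: structures and harmonic frequencies are those of B3LYP-D3(BJ)/def2-SVP; in the free energies the temperature is 298.15 K and each molecule is an ideal gas at 1 atm.

In electronic energy, -35.6 kcal/mol is computed as the reaction energy of the tert-butoxy member, -31.9 kcal/mol as that of the fluoro member; the difference comes to 3.7 kcal/mol, and the lower value belongs to the tert-butoxy member.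

In free energy the reaction energy of the tert-butoxy member is -32.8 kcal/mol and that of the fluoro member -28.6 kcal/mol: a difference of 4.2 kcal/mol, and the tert-butoxy member lies lower.

Subtracting the tert-butoxy member's reaction energy from the fluoro member's gives the energy of a formal exchange: the fluoro member's reaction forwards, the tert-butoxy member's backwards.

The tert-butoxy member's reaction energy shifts by +2.8 kcal/mol between electronic energy and free energy; the fluoro member's shifts by +3.3 kcal/mol: the difference goes from +3.7 kcal/mol to +4.2 kcal/mol, a change of 0.5 kcal/mol.

The count for this class covers 122 pairs built from 78 reactions: a reaction energy shifts by 2.7 kcal/mol in the median, a difference by 0.3 kcal/mol (sizes only); eight in ten differences change by 0.9 kcal/mol at most; a lower member is named in electronic energy in 107 pairs; in free energy that member stays lower in 100, gives way in none, and the call is too close in 7; this pair is part of that count.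

Given a further pair from this class, the difference in electronic energy is kept as the estimate in free energy, with 0.9 kcal/mol either way covering eight cases out of ten; the lower member stays the lower in 100 of 107 pairs that can be ranked; single reaction energies are shifted at least twice as much, 2.7 kcal/mol against 0.3 kcal/mol in the median; the 0.9 kcal/mol reflects how the differences scatter, not how accurate the harmonic treatment is.

In this pair the difference changes by 0.5 kcal/mol, within the rule's 0.9 kcal/mol; the ranking is the same both times: the tert-butoxy member lies lower in electronic energy and in free energy.

How often such an estimate holds was counted on some computed cases of the class; for further cases it may hold less often.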